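How high is the barrier when the two ring halves of these molecules swing past each other? Start with the drawings, and read them before any figure. The first is compound P, `C[O:2][c:4]1ccc[c:7]([O:8]C)[c:6]1-[c:3]1[n:1](-[c:9]2ccc(F)cc2)nc(C(=O)N[C@H](C(N)=O)C2CCCCC2)[cH:10]1`, and the second is compound Q, `CO[c:18]1ccc(C(=O)Nc2ccc(C(F)(F)F)cc2)[cH:11][c:15]1-[c:12]1[c:13]([O:16]C)ccc[cH:14]1`. Each shows the passage of two linked aromatic rings through a common plane. All the figures in this note have one origin. The origin of both geometries and energies is OrbMol v2 (a neural network potential). Now look at what the axis joins. Both axes have a six-membered carbon ring at one end. At the other end, compound P has a five-membered ring holding two adjacent nitrogens, and compound Q has a second six-membered carbon ring. Next, look at the atoms that have to get past each other as the rings come round. Of the four atoms beside the axis of compound P, N1 bears an aryl ring, C10 bears a hydrogen, C4 bears a methoxy group and C7 bears a methoxy group. Of the four atoms beside the axis of compound Q, C13 bears a methoxy group, C14 bears a hydrogen, C18 bears a methoxy group and C11 bears a hydrogen. Count what sits there: three of the four atoms in compound P carry a group other than hydrogen, against two of the four in compound Q. Methoxy groups stand at the axis in both, and the aryl ring on N1 stands there in compound P alone.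

Now step away from the axis. These molecules differ in more than the groups beside the axis. Compound P carries a fluorophenyl ring on N1, and its five-membered ring also bears an amide chain ending in a cyclohexyl ring and a primary amide. Compound Q has an amide linking its ring to a phenyl ring with a trifluoromethyl group at the far end.

Follow compound P through the turn. At the transition state C4 of compound P faces C10 and C7 faces N1. The twist about C6-C3 of compound P moves from about 60° through 1° at the saddle point to about 60°. At the saddle point, where C4 of compound P meets C10, O2···H10 is down to 2.02 Å. Where C7 of compound P passes N1, O8···C9 closes to 2.50 Å in the transition state. C6-C3 of compound P reads 1.50 Å in the transition structure, against 1.47 Å in the form it leaves and 1.47 Å in the form it reaches. The angle C4-C6-C3 of compound P stays at 121° throughout. The group joined through N1-C9 of compound P turns as well.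

A word on the method before the second molecule. The potential mimics ωB97M-V in def2-TZVPD. Now read compound Q the same way. In the flat form of compound Q C13 lines up with C11, and C14 with C18. The twist about C12-C15 of compound Q is about 55° in the form it leaves, 0° in the transition state and about 60° in the form it reaches. Where C13 of compound Q passes C11, O16···H11 closes to 1.89 Å at the saddle.

With the geometry in hand, turn to the energy. Values are gas-phase electronic energy, measured from the starting minimum. The two paths top out with a 15.6 kcal/mol barrier for compound P and a saddle point 9.6 kcal/mol above the start for compound Q. A single starting conformer stands behind each barrier. The end minus the start of compound P comes to 0.5 kcal/mol, and the two count as level. The end of compound Q lies at 0.2 kcal/mol against the start, which counts as level. Each molecule has one located transition state here, and more may exist. Set side by side, these figures answer the opening question. Compound P has the higher barrier, 6.0 kcal/mol above that of compound Q.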